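I start with what the forecaster could see. It had the drawn reactant `[CH2:9]=[CH:1]/[CH:3]=[CH:6]/COC/[CH:4]=[CH:8]/C(=O)NC`, the drawn product `CNC(=O)[C@@H]1CC=C[C@@H]2COC[C@H]21`, the list of bonds that change, and the method. It had no energy, no distance and no bond order from any calculation.

I read the structures myself. The chain from C9 through C1 and C3 to C6 is a butadiene unit. C4 and C8 carry the other double bond, and C8 bears the methylamide carbonyl. Between C6 and C4 run a methylene, an oxygen and another methylene. C9-C8 forms. C6-C4 forms. In the product the atoms C9, C1, C3, C6, C4 and C8 make a six-membered ring. The ether chain closes a five-membered ring that shares two carbons with it. C1-C3 rises to a double bond. C9-C1 drops to a single bond, and C3-C6 and C8-C4 each do too. This is an intramolecular Diels-Alder step, and the shape studied is trans with an s-cis diene.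

Now the forecaster's reasoning, bond by bond. The forecaster reasoned that C4 carries the larger coefficient in the empty orbital of the amide-bearing alkene. It reasoned that the short chain also keeps C6 and C4 close. The shorter of the two forming distances was therefore expected at C6-C4. The forecaster thought that electron build-up at C8 would be stabilised by the carbonyl, so C9-C8 should lag and stay longer.

On the barrier, the forecaster argued that the chain would charge something for bringing the diene into its s-cis shape. It expected the folded chains to give some of that back. It expected the trans arrangement to miss a small stabilising contact that the cis one would have. Weighing these, the forecaster guessed a middling barrier.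

On the position of the saddle point, the forecaster reasoned that the new bonds would still be long while the diene would already have begun to shift. It guessed a central transition state.

I commit to that and go to the optimised saddle point. I check that it is a genuine one: it carries a single imaginary frequency of 432i cm-1. I take the free end of the diene. The geometry shows a C9-C8 distance of 2.38 Å at the transition state. For this distance, the forecast of 2.50 Å for C9-C8 was 0.12 Å too long, which counts as a hit. Then the tethered end, where I find a C6-C4 distance of 2.09 Å. The forecast of 2.12 Å for C6-C4 was 0.03 Å too long, which counts as a hit.

Next I need the height of the climb, and a convention for it: what follows is electronic energy at B3LYP-D3(BJ)/def2-TZVP on geometries from B3LYP-D3(BJ)/def2-SVP in the gas phase wherever nothing else is named, with each barrier counted from the minimum at the reactant end of the path. The calculation gives a 16.9 kcal/mol barrier in electronic energy above the minimum at the reactant end of the path at B3LYP-D3(BJ)/def2-TZVP//B3LYP-D3(BJ)/def2-SVP in the gas phase. Set against that number, the blind forecast of 23.0 kcal/mol for the barrier in electronic energy above the minimum at the reactant end of the path at B3LYP-D3(BJ)/def2-TZVP//B3LYP-D3(BJ)/def2-SVP in the gas phase was 6.1 kcal/mol too high. The other side of the path ends with a -30.7 kcal/mol reaction energy in electronic energy between the minima at the two ends of the path at B3LYP-D3(BJ)/def2-TZVP//B3LYP-D3(BJ)/def2-SVP in the gas phase.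

What remains is how far the bonding has come at the saddle point. A word on the measure: the bond orders are of Wiberg's kind, in the IAO basis and the charges are IAO charges, at B3LYP-D3(BJ)/def2-SVP. At the free end, C9-C8 has made 31% of its change in bond order at the transition state. At the tethered end, C6-C4 has made 41% of its change in bond order. In the mean, on average the two forming bonds stand at 36% of their change in bond order. As to where the saddle point lies along the path, the blind forecast that the transition state would be central does not hold: the saddle point is early. For steps of this kind the more reliable ωB97M-V/def2-TZVP puts the reaction energy about 9 kcal/mol lower than B3LYP-D3(BJ)/def2-TZVP does, which would make it about -40 kcal/mol for this step.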